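Two bonds have to be made and one broken in `C=[C:2](C/[N:8]=[CH:4]/N)[N:3](C)C>>C=[C:2]1C[N:8]1[CH:4](N)[N:3](C)C`: N3-C4 forms, C2-N8 forms, and N3-C2 breaks. Its class: steps of two public data sets, computed anew, in which bonds between the same elements form, break and change their order in the same pattern.

The reactant is one open chain with a nitrogen group at each end of the reacting stretch. C2 carries three things: a terminal methylene through its double bond, the dimethylamino nitrogen N3, and a methylene link that runs to N8. N3 bears two methyl groups besides C2. N8 is doubly bonded to C4, and C4 bears one hydrogen and an amino group, so that end of the chain is a formamidine unit substituted on N8. Along the chain, C2 and N8 are two bonds apart, joined through the methylene link, and N3 and C4 are four bonds apart. No atom carries a formal charge on either side of the reaction, and one molecule gives one molecule with the same atoms.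

Besides the two bonds that form and the one that breaks, C4-N8 drops to a single bond. The bonds to the terminal methylene, the methyl groups, the amino group and the hydrogen on C4 are drawn the same on both sides. At the saddle point, the reacting atoms N3, C4, N8 and C2 form a ring of four atoms.

The product has a new three-membered ring made of C2, the methylene link and N8, with the terminal methylene still on C2. C2 bears N8 in place of N3. C4 stands outside the ring on N8, and it now bears three nitrogens, N8, N3 and the amino nitrogen, along with its hydrogen.

Electronic energies in the gas phase, barriers from the minimum at the reactant end of the path; both levels on geometries from B3LYP-D3(BJ)/def2-SVP. The barrier of this step: 83.1 kcal/mol at B3LYP/def2-SVP; 80.6 kcal/mol at B3LYP-D3(BJ)/def2-SVP; the move, -2.5 kcal/mol. In its class, 101 steps computed alike, the same change comes to -0.6 kcal/mol in the median and to between -1.7 kcal/mol and +0.2 kcal/mol in eight of ten: this step lies under the lower end of that span. The barrier at B3LYP/def2-SVP with the class's median added came within 1.1 kcal/mol of the barrier at B3LYP-D3(BJ)/def2-SVP in eight of ten or more of these steps: allow for as much on a next step of the class. For this step the sum did not come within the allowance: 82.5 kcal/mol, 1.9 kcal/mol from its barrier at B3LYP-D3(BJ)/def2-SVP; with nothing added the two barriers lie 2.5 kcal/mol apart; this step is one of the 101 steps counted.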